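Trust the drawing first, and nothing else yet: `CC(C)(C)/[CH:5]=[CH:9]/C(=[OH+])/[CH:4]=[CH:6]/C>>CC(C)(C)[C@H:5]1[C@H:6](C)[CH+:4]C(O)=[CH:9]1`. On the left stands an open chain with a protonated carbonyl group in its middle. That central carbon carries no label; it bears the oxygen and is bonded to both C9 and C4. C9 is doubly bonded to C5, and C5 carries a tert-butyl group. C4 is doubly bonded to C6, and C6 carries a methyl group. So each end of the chain has one substituent and one hydrogen, tert-butyl on one side, methyl on the other. The formal positive charge sits on the oxygen.

The molecule on the right holds a five-membered ring. Its atoms are C5, C6, C4, the carbon bearing a hydroxyl group, and C9. The formal positive charge now stands on C4. The new bond is C6-C5, which forms between the two substituted ends. C6-C4 drops to a single bond, and C9-C5 drops to a single bond, as does the carbon-oxygen bond of the protonated carbonyl group. C9 stays doubly bonded, now to the carbon bearing the hydroxyl group.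

The step drawn here, read from left to right, is a Nazarov cyclisation.

Energies lie outside the drawing. Conventions come next: unless something else is named, an energy here is an electronic energy at B3LYP-D3(BJ)/def2-SVP in the gas phase, and a barrier is counted from the minimum at the reactant end of the path. The charges are IAO charges and the bond orders are of Wiberg's kind, in the IAO basis. Along the path the bonds change in one stage. The bond to watch is C6-C5. How far apart do C6 and C5 stand at the midpoint of the stretch in which the bonds change? At 50% of the stretch of the path in which the bonds change the electronic energy at B3LYP-D3(BJ)/def2-SVP in the gas phase is 19.6 kcal/mol above the minimum at the reactant end of the path, with C6-C5 at 2.26 Å (bond order 0.24).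

Now the saddle point. Where does the transition state lie? The transition state comes at 67% of the stretch of the path in which the bonds change. What are the length and the order of C6-C5 there? At 67% of the stretch of the path in which the bonds change the electronic energy at B3LYP-D3(BJ)/def2-SVP in the gas phase is 23.2 kcal/mol above the minimum at the reactant end of the path, with C6-C5 at 1.98 Å (bond order 0.51). Judged by the bond change itself, does that make the transition state early or late? Judged by how far the bond change has come at the transition state, 50% (under 40% early, over 60% late), the transition state is central; the per cent of the stretch says where it lies on the way, which is another measure. How high is that saddle point? The calculation gives a barrier in electronic energy above the minimum at the reactant end of the path at B3LYP-D3(BJ)/def2-SVP in the gas phase that comes to 23.2 kcal/mol. Beside it stands a barrier in electronic energy above the minimum at the reactant end of the path at ωB97M-V/def2-TZVP//B3LYP-D3(BJ)/def2-SVP in the gas phase that comes to 21.4 kcal/mol.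

The bond to keep watching is still C6-C5. What has it become past the saddle point? At 76% of the stretch of the path in which the bonds change the electronic energy at B3LYP-D3(BJ)/def2-SVP in the gas phase is 21.3 kcal/mol above the minimum at the reactant end of the path, with C6-C5 at 1.81 Å (bond order 0.70). At 76% of that stretch the path is not yet at its end: the energy there lies 10.1 kcal/mol above the minimum at the product end of the path. The step as drawn has a reaction energy in electronic energy between the minima at the two ends of the path at B3LYP-D3(BJ)/def2-SVP in the gas phase that comes to 11.2 kcal/mol.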